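The forecaster thought first of a ring closure in a single event, with both new bonds made at once. Let us put the two molecules on the board: partner A is `N#C[C:4]#[N+:3][O-:9]`, which bears N3, C4 and O9, and partner B is `COC(=O)[C:6]1=[CH:5]CCC1=O`, which bears C5 and C6. In partner A the atoms C4, N3 and O9 stand in a row, with a cyano group on C4. In partner B the double bond C6-C5 sits in a five-membered ring; C6 carries the ester group and is joined to the ring ketone carbon, and C5 carries a hydrogen. As drawn, C4-C6 forms and O9-C5 forms, so a new five-membered ring is fused to the old one.

How did the forecaster go on from there? The forecaster reasoned that the cyano group pulls electron density out of partner A and makes it a reactive partner. It reasoned that partner B is electron-poor as well, since C6 bears two carbonyl groups. With both partners short of electrons, the forecaster expected a mediocre orbital match and a barrier above that of a plain alkene. On the lengths, the forecaster argued that O9 should find the open and more positive C5 readily, while the bond from C4 to C6 should stay long, since C6 becomes a quaternary centre next to two carbonyl groups. The forecaster judged that the release of energy on ring closure should leave the saddle point close to the starting molecules in its look.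

Now we turn to the computed geometry. The reacting atoms form a ring of five atoms at the saddle point, with a carbonyl group of partner B s-cis to the reacting double bond C6-C5. We take the carbon-carbon contact and find a C4-C6 distance of 2.24 Å at the transition state. The forecast of 2.45 Å for C4-C6 was 0.21 Å too long. For the contact from oxygen the optimised structure has an O9-C5 distance of 2.21 Å. On that one, the forecast of 2.05 Å for O9-C5 was 0.16 Å too short. For scale, the finished ring shows a C4-C6 distance of 1.52 Å at the product end of the path and an O9-C5 distance of 1.46 Å.

How far have the bonds come? A word on bookkeeping: the bond orders are of Wiberg's kind, in the IAO basis and the charges are IAO charges, at B3LYP-D3(BJ)/def2-SVP. At the saddle point C4-C6 stands at 27% of its change in bond order at the transition state, and O9-C5 stands at 29% of its change in bond order. The calculation also assigns a synchronicity of 0.97 at the transition state. Within the two partners we read C4-N3 with a bond order of 2.00 at the transition state, C6-C5 with a bond order of 1.47 and N3-O9 with a bond order of 1.44. As for where the saddle point lies on the way, the blind forecast that the transition state would be early holds: the saddle point is early.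

What about the orbitals of the two partners? We note that the gap from the HOMO of partner A to the LUMO of partner B at B3LYP-D3(BJ)/def2-SVP, 6.5 eV, is larger than the gap from the HOMO of partner B to the LUMO of partner A at B3LYP-D3(BJ)/def2-SVP, 4.5 eV. Along with this, partner A has taken up 0.05 e of charge at the transition state.

That leaves the energies, and here we need a convention: energies are given in electronic energy at B3LYP-D3(BJ)/def2-TZVP//B3LYP-D3(BJ)/def2-SVP in the gas phase, unless something else is named, and a barrier is counted from the separated molecules. What does it cost to bend each partner into shape? Here the electronic distortion energy of partner A at B3LYP-D3(BJ)/def2-SVP in the gas phase, 21.4 kcal/mol, is larger than that of partner B, 4.8 kcal/mol. Against this cost stands an electronic interaction energy of -17.9 kcal/mol between the two distorted partners at the transition state at B3LYP-D3(BJ)/def2-SVP in the gas phase. The ring closure as a whole has a reaction energy in electronic energy between the separate, relaxed molecules of the two sides at B3LYP-D3(BJ)/def2-TZVP//B3LYP-D3(BJ)/def2-SVP in the gas phase that comes to -33.7 kcal/mol. The height of the saddle point depends on the method we ask: on the geometries optimised at B3LYP-D3(BJ)/def2-SVP, the saddle point's and those of the minima on both sides, the barrier in electronic energy above the separated molecules in the gas phase comes to 8.4 kcal/mol at B3LYP-D3(BJ)/def2-SVP, 16.1 kcal/mol at B3LYP/6-31G(d), 13.1 kcal/mol at M06-2X/6-311+G(d,p), 8.8 kcal/mol at PBE0-D3(BJ)/def2-SVP and 11.6 kcal/mol at B3LYP-D3(BJ)/def2-TZVP. Set against this value, the blind forecast of 14.5 kcal/mol for the barrier in electronic energy above the separated molecules at B3LYP-D3(BJ)/def2-TZVP//B3LYP-D3(BJ)/def2-SVP in the gas phase was 2.9 kcal/mol too high. With the geometries unchanged, a better level, ωB97M-V/def2-TZVP, gives this step a reaction energy of -47.5 kcal/mol. ωB97M-V/def2-TZVP also gives this step a barrier of 11.9 kcal/mol, though there it is not clearly the better level.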